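Two carbon-carbon bonds have to be made in `NC(=O)[C:5](COC/[CH:7]=[CH:4]/[CH:1]=[CH2:3])=[CH2:2]>>NC(=O)[C@@:5]12COC[C@H:7]1[CH:4]=[CH:1][CH2:3][CH2:2]2`, namely C3-C2 and C7-C5, and no bond is drawn as breaking. The step drawn here, read from left to right, is an intramolecular Diels-Alder reaction. In the same step C1-C4 rises to a double bond, while C3-C1, C4-C7 and C2-C5 each drop to a single bond.

In the reactant, C7, C4, C1 and C3 make up a diene, with the double bonds C4-C7 and C3-C1 joined through the single bond C1-C4. C5 bears the amide group and a double bond to the methylene end C2. A methylene group, an ether oxygen and a second methylene group link C5 to C7, so C7-C5 closes a ring through that tether. C3-C2 closes the second ring. The product holds a six-membered all-carbon ring fused to a five-membered ring that contains the oxygen. C5 ends as a quaternary carbon carrying the amide group, C7 as the neighbouring ring-fusion carbon with its hydrogen, C3 and C2 as methylene groups, and C4 and C1 as the two carbons of the one remaining alkene. At the saddle point of this path, the ring fusion is trans.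

The structures leave the energy of this path open, and the calculation supplies it. The setting, unless another is named: electronic energy, B3LYP-D3(BJ)/def2-SVP, the gas phase, with a barrier measured from the minimum at the reactant end of the path. Bond orders are Wiberg bond orders in the IAO basis and charges are IAO charges.

The pairs to watch are C3 with C2 and C7 with C5. 3% of the way along the stretch of the path in which the bonds change, the electronic energy at B3LYP-D3(BJ)/def2-SVP in the gas phase lies 8.7 kcal/mol above the minimum at the reactant end of the path; C3-C2 measures 2.79 Å (bond order 0.06), C7-C5 measures 2.64 Å (0.05).

Where does the transition state lie? The transition state lies at 46% of the stretch of the path in which the bonds change. How high is that saddle point? The calculation gives a barrier of 16.8 kcal/mol above the minimum at the reactant end of the path, in electronic energy at B3LYP-D3(BJ)/def2-SVP in the gas phase. Beside it stands a barrier of 20.9 kcal/mol above the minimum at the reactant end of the path, in electronic energy at ωB97M-V/def2-TZVP//B3LYP-D3(BJ)/def2-SVP in the gas phase. How far have the bond changes come at the transition state? Judged by how far the bond changes have come at the transition state, 34% on average (under 40% early, over 60% late), the transition state is early; the per cent of the stretch says where it lies on the way, which is another measure. The path runs in one stage.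

Then C3-C2 and C7-C5 once more. 50% of the way along the stretch of the path in which the bonds change, the electronic energy at B3LYP-D3(BJ)/def2-SVP in the gas phase lies 16.6 kcal/mol above the minimum at the reactant end of the path; C3-C2 measures 2.17 Å (bond order 0.46), C7-C5 measures 2.25 Å (0.32). The path goes on beyond the point at 50% of that stretch: the energy there is still 46.8 kcal/mol above the minimum at the product end of the path. Overall the step has a -30.2 kcal/mol reaction energy between the minima at the two ends of the path, in electronic energy at B3LYP-D3(BJ)/def2-SVP in the gas phase.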